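Question: which bonds change in the reaction below, what does each reacting atom bear on either side of it, and what correction belongs to its barrier?

Drawn with labels, the reaction is `Clc1ccc([C@@H:9]2C[CH:3]=[CH:1][CH:8]=[CH:6]2)cc1>>Clc1ccc([C:9]2=[CH:6][CH:8]=[CH:1][CH2:3]C2)cc1`.

As drawn, from left to right, this step is a [1,5]-sigmatropic hydrogen shift.

The reactant is a six-membered carbon ring with two ring double bonds and a single substituent, a para-chlorophenyl group. That group sits on C9, a saturated ring carbon drawn with a defined configuration, and C9 also bears H9. The chlorine stands on the aryl ring at the position opposite the bond to C9. C9 has two ring neighbours: C6 and an unlabelled methylene carbon. C6 is doubly bonded to C8, C8 is singly bonded to C1, and C1 is doubly bonded to C3. These four carbons make up a diene with C6 at one end and C3 at the other, and each of the four bears one hydrogen. C3 is also joined to the unlabelled methylene carbon, which closes the ring and has no bond on the list of changes.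

The H9-C9 bond breaks and the H9-C3 bond forms. C9-C6 rises to a double bond and C8-C1 rises to a double bond, while C6-C8 drops to a single bond and C1-C3 drops to a single bond. No carbon-carbon bond forms or breaks, and the ring keeps its six atoms.

New in the product are a diene that carries the para-chlorophenyl group at its end carbon, C9, which now bears no hydrogen, and a methylene carbon at C3, which now holds the former H9 beside its original hydrogen.

Both barriers count from the reactant at its lowest located minimum, at B3LYP-D3(BJ)/def2-SVP in the gas phase, with geometries and harmonic frequencies of that level; in this class one molecule passes through the saddle point.

Zero-point energy is what a molecule's vibrations keep at absolute zero; a barrier takes in its change from starting point to saddle point.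

A correction of -3.5 kcal/mol leads from 38.8 kcal/mol in electronic energy to 35.3 kcal/mol with zero-point energy.

Four in five of 610 counted reactions of the class show a correction from -3.5 kcal/mol to -2.4 kcal/mol, median -3.0 kcal/mol.

What to try on a further reaction of the class: take off 3.0 kcal/mol, allow a margin of 0.6 kcal/mol; at least four cases in five stayed inside that.

Here: 38.8 kcal/mol less 3.0 kcal/mol leaves 35.8 kcal/mol, against 35.3 kcal/mol computed: 0.5 kcal/mol apart, inside the margin.

How often such an estimate holds was counted on some computed cases of the class; for further cases it may hold less often.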